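`C/[C:7]([N:3]=[N+:8]=[N-:4])=[N:1]\c1ccccc1F`

Note to self, read the drawing slowly. C7 carries a methyl group and two nitrogens: N1 by a double bond, N3 by a single bond. N1 carries a phenyl ring with a fluorine on the ring carbon next to the point of attachment. N3 is the inner nitrogen of an azide group, N8 is its central nitrogen with the formal plus charge, and N4 is its terminal nitrogen with the formal minus charge.

The step as drawn: `C/[C:7]([N:3]=[N+:8]=[N-:4])=[N:1]\c1ccccc1F>>C[c:7]1[n:3][n:8][n:4][n:1]1-c1ccccc1F`

The reacting part of the left side is an open chain of five atoms: N1, C7, N3, N8, N4. Its two ends are N1 and N4, and those are the atoms that get joined. N1-N4 forms, and it is the one new bond of the step. No bond breaks outright, no atom leaves and none comes in, so this is a ring closure inside one molecule. The methyl group stays on C7 and the fluorophenyl ring stays on N1.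

The right side is a tetrazole: a five-membered ring of one carbon and four nitrogens, with the methyl group and the fluorophenyl ring as substituents on neighbouring ring atoms. It is drawn with no formal charges, so the plus and minus of the azide group are gone. In a Kekulé drawing of the product, C7-N3 rises to a double bond, and N1-C7 and N3-N8 drop to single bonds. N1 ends up with three bonded neighbours: C7, N4 and the ring carbon of the fluorophenyl group.

That settles what the drawings can tell me. What remains is how high the saddle point between these two structures lies.

Each number in a solvent rests on single points at the gas-phase geometries, in electronic energy at B3LYP-D3(BJ)/def2-SVP, and is set against the gas phase; the barrier is counted from the minimum at the reactant end of the path; up to 0.5 kcal/mol counts as about the same.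

The calculation finds a barrier of 14.4 kcal/mol in the gas phase for this ring closure.

The conductor-like model lowers the barrier by 0.5 kcal/mol in acetonitrile and lowers it by 0.2 kcal/mol in toluene: both count as about the same as in the gas phase.

SMD lowers the barrier by 1.1 kcal/mol in acetonitrile and lowers it by 0.9 kcal/mol in toluene.

The two continuum models part most for toluene: SMD gives a barrier 0.7 kcal/mol lower than the conductor-like model.

The charges are IAO charges.

The labelled atoms are the carbon C7, the nitrogen N1 that bears the fluorophenyl ring, and the three azide nitrogens N3, N8 and N4; at them N1-N4 forms, while C7-N3, N1-C7 and N8-N4 change their bond order.

The labelled atoms bear 0.25 e less charge, whatever its sign, at the transition state than at the reactant end of the path.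

In every 100 steps computed alike whose labelled atoms bear over 0.10 e less charge, signs aside, at the transition state, acetonitrile in the conductor-like model lowers the barrier in 31, raises it in 33 and leaves it about the same in 36: this step belongs to the 36 with about the same barrier; in SMD acetonitrile lowers this step's barrier.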